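`O=[S:3]1(=O)[CH2:2][C:8](Cl)=[CH:9][C@H:5]1c1ccccc1>>O=[S:3]=O.Cl[C:8](=[CH2:2])/[CH:9]=[CH:5]/c1ccccc1`

`O=[S:3]1(=O)[CH2:2][C:8](F)=[CH:9][C@@H:5]1c1ccccc1>>O=[S:3]=O.F[C:8](=[CH2:2])/[CH:9]=[CH:5]/c1ccccc1`

Each of the two reactions drawn here, read from left to right, is a cheletropic loss of sulfur dioxide from a 3-sulfolene to a diene.

Common to the chloro member and the fluoro member is a five-membered ring of S3, C2, C8, C9 and C5. S3 is the sulfone sulfur, with two oxygen atoms on it; C2 is a methylene carbon bonded to S3 and C8; C8 and C9 are joined by the ring's double bond; C5 bears one hydrogen and a phenyl group and closes the ring back to S3. The drawn change is also common to the two. C2-S3 and C5-S3 break, and S3 leaves with its two oxygen atoms as sulfur dioxide. No bond forms between atoms that were unbonded. Within the carbon chain, C2-C8 rises to a double bond, C9-C5 rises to a double bond, and C8-C9 drops to a single bond. The one group that differs stands on C8: a chlorine atom in the chloro member, a fluorine atom in the fluoro member. C8 is in neither breaking bond; it is the direct neighbour of C2, a carbon that gives up its bond to S3, and C9 separates it from C5. The organic product in each case is an open-chain diene, with C2 as its methylene end, the halogen still on C8, and the phenyl group on C5 at the other end.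

A gap is called only where it is larger than 1.0 kcal/mol; the zero of both barriers is the reactant at its lowest located minimum; the geometries come from B3LYP-D3(BJ)/def2-SVP for both levels; the numbers compared are electronic energies in the gas phase. At M06-2X/def2-TZVP the barrier is 26.7 kcal/mol for the chloro member and 25.6 kcal/mol for the fluoro member; the gap is 1.1 kcal/mol, and the lower barrier is the fluoro member's. For the chloro member the barrier at ωB97M-V/def2-TZVP is 29.2 kcal/mol, for the fluoro member it is 28.0 kcal/mol; the gap is 1.2 kcal/mol, and the lower barrier is the fluoro member's. The chloro member's barrier moves by +2.5 kcal/mol from M06-2X/def2-TZVP to ωB97M-V/def2-TZVP, the fluoro member's by +2.4 kcal/mol: the gap (the fluoro member's barrier less the chloro member's) goes from -1.1 kcal/mol to -1.2 kcal/mol and so moves by 0.1 kcal/mol. With 397 pairs of 293 reactions of this class counted, 2.1 kcal/mol is the median size of a barrier's move and 0.2 kcal/mol that of a gap's; eight of ten gaps move by 0.4 kcal/mol or less; the order that is called at M06-2X/def2-TZVP, in 240 pairs, stands at ωB97M-V/def2-TZVP in 227, is turned round in none and is too close to call in 13; the count takes in this pair too. If a further pair of this class is in question, the gap at M06-2X/def2-TZVP carries over to ωB97M-V/def2-TZVP as it is, within 0.4 kcal/mol in eight cases of ten; a barrier by itself moves by 2.1 kcal/mol in the median, at least twice as far as a gap (0.2 kcal/mol); these numbers leave aside how near either level comes to the truth. Here the gap moves by 0.1 kcal/mol, which is within the allowance of 0.4 kcal/mol; and the order stands: the lower barrier is the fluoro member's at M06-2X/def2-TZVP and at ωB97M-V/def2-TZVP.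

How often such an estimate holds was counted on some computed cases of the class; for further cases it may hold less often.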